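How high is the barrier for the step `c1(ccc[c:9]([Cl:7])n1)[C@]1(OC1)CN(C)S(c1cc(C)c(cc1)Cl)(=O)=O.[c:8]1(ccc(F)cc1)[O-:3]>>O=S(=O)(N(C[C@]1(CO1)c1ccc[c:9](n1)[O:3][c:8]1ccc(F)cc1)C)c1cc(c(cc1)Cl)C.[Cl-:7]`, and how long are its two changing bonds at the transition state?

On seeing the structures, the forecaster thought of the ring nitrogen next to C9. The forecaster reasoned that this nitrogen should accept much of the negative charge during addition. It reasoned that the step should release energy because chloride would be the more stable anion in the gas phase and the aryl ether bond would be strong. The forecaster expected oxygen at the transition state to stand clear of its final bond length. The carbon-chlorine bond C9-Cl7 should be stretched moderately from its length in the reactant.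

For the barrier, the forecaster pictured the phenoxide held by contacts with acidic hydrogens and the polar sulfonamide. That binding should be partly given up at the transition state. The phenoxide was thought to be a delocalised and rather weak nucleophile. Disturbing the ring should add to the cost. From these costs the forecaster inferred a definite barrier.

The drawing shows an attack by an anion on an aromatic carbon that bears a halogen.

Now let us go to the calculation, one item at a time. The neural network potential OrbMol v2 produced both geometries and energies. Gas-phase free energy (low modes treated after Grimme, 1 atm and 298 K) is meant, counted from the two partners' complex.

First, read the two sides as drawn. In the reactants, `C(N(C)S(=O)(=O)c1ccc(c(C)c1)Cl)[C@]1(c2n[c:9](ccc2)[Cl:7])OC1` bears chlorine on C9 and `[c:8]1(ccc(F)cc1)[O-:3]` bears the negative charge on O3. In the products, C9-O3 is the new bond and C9-Cl7 is lost, with chloride standing alone. The sulfonamide arm and the three-membered epoxide ring appear unchanged on both sides.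

Take the height of the step. The calculation arrives at a barrier of 15.7 kcal/mol. The blind guess of 20.0 kcal/mol for the barrier was 4.3 kcal/mol too high. The energy balance of the step is a reaction energy of -23.7 kcal/mol, between the two end minima, the products staying together as one complex. The start is one located arrangement of the partners, in one conformer, which need not be the lowest.

Next comes the new bond. The product has a C9-O3 length of 1.36 Å at the path's end, and the saddle point has C9-O3 of length 1.81 Å at the transition state. The forecast of 1.87 Å for C9-O3 came out 0.06 Å too long.

A second measure helps here. GFN2-xTB provided both the charges and the Wiberg bond orders. The saddle point shows a C9-O3 bond order of 0.48 at the saddle and a C9-Cl7 bond order of 0.86. Beside them stands a C8-O3 bond order of 1.23.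

Finally, consider the breaking bond. The reactant has a C9-Cl7 separation of 1.75 Å at the path's reactant end, and the saddle point has C9-Cl7 at 1.81 Å at the transition state. The guess of 2.08 Å for C9-Cl7 was 0.27 Å too long. The potential mimics ωB97M-V with def2-TZVPD. A correction fitted to DFT on steps of this kind lowered the energy of the saddle point by three tenths of a kcal/mol.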